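`COC(=O)C[C:8]1([C:9](C)=O)[CH:6]=[CH:3][CH:5]=[CH:2]1>>COC(=O)C[C:8]1=[CH:2][CH:5]=[CH:3][C@@H:6]1[C:9](C)=O`

`CCC[C:8]1([C:9](C)=O)[CH:6]=[CH:3][CH:5]=[CH:2]1>>CCC[C:8]1=[CH:2][CH:5]=[CH:3][C@H:6]1[C:9](C)=O`

As drawn, from left to right, either reaction is a [1,5]-sigmatropic shift of an acyl group around a cyclopentadiene ring.

One change separates the two structures: the group on C8, which is (methoxycarbonyl)methyl in the (methoxycarbonyl)methyl member and propyl in the propyl member. In the first, a methylene links C8 to a methyl ester group; in the second, C8 carries a plain three-carbon chain. Each reactant is a cyclopentadiene, a five-membered carbon ring. Going round it: C8, C6, C3, C5, C2. C8 is the saturated ring atom, and it bears the changed group plus an acetyl group, attached through its carbonyl carbon C9. C6-C3 and C5-C2 are the ring double bonds.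

Same bond changes in both reactions: C9-C8 breaks and C9-C6 forms, which puts the acetyl group on the neighbouring ring carbon. C6-C3 and C5-C2 each drop to a single bond, while C8-C2 and C3-C5 each rise to a double bond. The changed group sits directly on C8, an atom that loses a bond, and stays attached there. Products: isomeric cyclopentadienes, with C6 now the saturated ring atom, bearing hydrogen and the acetyl group, and the changed group on doubly bonded C8.

A barrier means, for both members, the height above the reactant at its lowest located minimum; the energies in both media rest on the geometries optimised in the gas phase; gaps of 1.0 kcal/mol or less are left uncalled; the barriers are given in electronic energy, all of them at B3LYP-D3(BJ)/def2-SVP.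

The barriers in the gas phase are 20.3 kcal/mol for the (methoxycarbonyl)methyl member and 18.8 kcal/mol for the propyl member; between the two lies a gap of 1.5 kcal/mol, the propyl member being the lower.

In a conductor-like polarizable continuum model of acetonitrile one finds a barrier of 20.7 kcal/mol for the (methoxycarbonyl)methyl member and of 19.5 kcal/mol for the propyl member, a gap of 1.2 kcal/mol with the propyl member as the lower.

The change from the gas phase to the conductor-like model of acetonitrile moves the (methoxycarbonyl)methyl member's barrier by +0.4 kcal/mol and the propyl member's by +0.7 kcal/mol: the gap (the propyl member's barrier less the (methoxycarbonyl)methyl member's) goes from -1.5 kcal/mol to -1.2 kcal/mol and so moves by 0.3 kcal/mol.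

With 119 pairs of 98 reactions of this class counted, the median size of a barrier's move is 0.4 kcal/mol, that of a gap's move 0.3 kcal/mol; 0.7 kcal/mol or less is the move of eight gaps in ten; taken over the 33 pairs whose gap is called in the gas phase: the same order in the conductor-like model of acetonitrile in 28, the other order in none, too close to call in 5; this pair is among those counted.

With a further pair of the class in view, the estimate of the gap in the conductor-like model of acetonitrile is the gap in the gas phase, to within 0.7 kcal/mol in eight cases of ten; a barrier by itself moves by 0.4 kcal/mol in the median, more than a gap (0.3 kcal/mol) but less than twice as far; these numbers leave aside how near the continuum model comes to the truth.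

This pair's gap moves by 0.3 kcal/mol, within the allowance of 0.7 kcal/mol; the pair's order holds: the propyl member has the lower barrier in the gas phase and in the conductor-like model of acetonitrile.

How often such an estimate holds was counted on some computed cases of the class; for further cases it may hold less often.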